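Exam question: how high is the barrier of the step below, and how far does the number differ from level to level?

As drawn, the step is `[H]/N=[C:9](\C)[N:6](C)N.N[CH:1]=[CH2:4]>>[H]/N=[C:9](\C)[C@H:1](N)[CH2:4][N:6](C)N`. In the first reactant, C9 carries a methyl group and a doubly bonded nitrogen with its hydrogen, and its third neighbour is N6. N6 in turn carries a methyl group and an amino group. In the second reactant, C1 carries an amino group and one hydrogen, and it is doubly bonded to C4, a methylene end.

Comparing the two sides of the reaction, C9-C1 forms and N6-C4 forms, while N6-C9 breaks and C1-C4 drops to a single bond. The product therefore has the chain C9, C1, C4, N6, with the amino group still on C1. At the saddle point the reacting atoms form a ring of four atoms.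

The saddle point and the minima on both sides were optimised at B3LYP-D3(BJ)/def2-SVP, and every other level here is a single point on those structures. Three questions are open. What does the dispersion term do to the barrier? What does going to each of the two other levels do to it? What is the barrier at each level?

What follows is electronic energy at B3LYP-D3(BJ)/def2-SVP in the gas phase wherever nothing else is named, with each barrier counted from the separated molecules.

The dispersion term comes first: at B3LYP-D3(BJ)/def2-SVP, in electronic energy, the D3(BJ) dispersion term lowers the barrier, counted from the separated molecules, by 9.3 kcal/mol. Turning to the next level, going from B3LYP-D3(BJ)/def2-SVP to M06-2X/def2-TZVP//B3LYP-D3(BJ)/def2-SVP, in electronic energy in the gas phase, raises the barrier, counted from the separated molecules, by 3.7 kcal/mol. For the remaining level, going from B3LYP-D3(BJ)/def2-SVP to ωB97M-V/def2-TZVP//B3LYP-D3(BJ)/def2-SVP, in electronic energy in the gas phase, raises the barrier, counted from the separated molecules, by 3.6 kcal/mol.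

Now the barriers themselves, in the same order of levels. The reference for these shifts is a barrier of 55.3 kcal/mol in electronic energy above the separated molecules at B3LYP-D3(BJ)/def2-SVP in the gas phase. For the same step the calculation also yields a barrier of 64.6 kcal/mol in electronic energy above the separated molecules at B3LYP/def2-SVP//B3LYP-D3(BJ)/def2-SVP in the gas phase. Next comes a barrier of 59.0 kcal/mol in electronic energy above the separated molecules at M06-2X/def2-TZVP//B3LYP-D3(BJ)/def2-SVP in the gas phase. The series closes with a barrier of 58.9 kcal/mol in electronic energy above the separated molecules at ωB97M-V/def2-TZVP//B3LYP-D3(BJ)/def2-SVP in the gas phase.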